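`C[N+:9](=[CH2:3])[N-:6]C(=O)c1ccccc1.C[C:4]#[CH:7]>>C[N:9]1[CH2:3][CH:7]=[C:4](C)[N:6]1C(=O)c1ccccc1`

`C[N+:9](=[CH2:3])[N-:6]C(=O)c1ccccc1.CS[C:4]#[CH:7]>>CS[C:4]1=[CH:7][CH2:3][N:9](C)[N:6]1C(=O)c1ccccc1`

The pair shown is made of two reactions of a single class: from left to right as drawn, a 1,3-dipolar cycloaddition of an azomethine imine to an alkyne each time.

The single change between the two reactions is the group on C4: a methyl group in the methyl member, a methylthio group in the methylthio member. The left-hand side of each reaction holds two molecules. One is the azomethine imine, in which the methylene carbon C3 is double-bonded to N9, which carries a methyl group and the formal positive charge; N9 is bonded to N6, which carries the formal negative charge and a benzoyl group. The other is a terminal alkyne, with a triple bond between C7, which carries a hydrogen, and C4, which carries the varied group. The right-hand side of each reaction holds one neutral molecule. Its ring has five members, two of them nitrogen atoms. Two bonds form in both members, C3-C7 and N6-C4, and no bond between two atoms is gone. C3-N9 drops to a single bond, and C7-C4, triple on the left-hand side, is a double bond on the right-hand side. The varied group stands directly on C4, an atom whose bonds change, on each side of the reaction. In the methyl member its carbon is bonded to C4, in the methylthio member its sulfur.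

Both reaction energies are defined alike: the difference between the separate, relaxed molecules of the two sides, with the left-hand side subtracted; the level B3LYP-D3(BJ)/def2-SVP and the gas phase are common to the four reaction energies; the structures of reactants and products were optimised once, at B3LYP-D3(BJ)/def2-SVP, and their harmonic frequencies come from that level too; reaction energies are ranked with their signs, the more negative being the lower, and not ranked at 1.0 kcal/mol or less apart; free energy is meant at 298.15 K, with each molecule as an ideal gas at 1 atm; where two molecules become one, the free motion of two is traded for vibration in one, and the entropy so lost puts the reaction energy in free energy above the electronic one.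

In electronic energy the methyl member shows a reaction energy of -60.0 kcal/mol, the methylthio member one of -59.2 kcal/mol: too close to call, the difference being 0.8 kcal/mol.

Taken in free energy, the reaction energy is -43.1 kcal/mol in the methyl member's case and -41.5 kcal/mol in the methylthio member's: the methyl member is lower in reaction energy by 1.6 kcal/mol.

Run the methylthio member's reaction forwards and the methyl member's backwards, on paper: the energy of that exchange is the methylthio member's reaction energy less the methyl member's.

The step from electronic energy to free energy changes the reaction energy of the methyl member by +16.9 kcal/mol and that of the methylthio member by +17.7 kcal/mol; that takes the difference from +0.8 kcal/mol to +1.6 kcal/mol: a change of 0.8 kcal/mol.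

The count for this class covers 79 pairs built from 92 reactions: a reaction energy shifts by 17.6 kcal/mol in the median, a difference by 0.7 kcal/mol (sizes only); eight in ten differences change by 1.1 kcal/mol at most; ranking is possible in electronic energy for 55 pairs: in free energy the ranking comes out the same in 54, opposite in none, too close to call in 1; this pair was itself counted.

Looking ahead to the next pair of this class, no correction is applied: the difference in electronic energy is taken over in free energy, and eight times out of ten that misses by 1.1 kcal/mol or less; of the 55 ranked pairs the ranking survives in 54; single reaction energies are shifted at least twice as much, 17.6 kcal/mol against 0.7 kcal/mol in the median; the accuracy of the harmonic treatment is not what these counts test.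

The rule, applied to this pair, misses by 0.8 kcal/mol, within the 1.1 kcal/mol allowed; no ranking can be given in electronic energy; in free energy the methyl member is the lower.

How often such an estimate holds was counted on some computed cases of the class; for further cases it may hold less often.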